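`CC[c:9]1[n:8][n:1](CC)[c:7](=O)[o:6]1`

An ethyl group sits on C9, another sits on N1, and C7 carries a carbonyl oxygen in the step drawn as `CC[c:9]1[n:8][n:1](CC)[c:7](=O)[o:6]1>>CC[C:9]#[N+:8][N-:1]CC.O=[C:7]=[O:6]`. The step drawn here, read from left to right, is a loss of carbon dioxide from a 1,3,4-oxadiazol-2(3H)-one to a nitrile imine. On the left stands a single molecule, `CC[c:9]1[n:8][n:1](CC)[c:7](=O)[o:6]1`, built on one five-membered ring of two carbons, two nitrogens and one oxygen. The ring oxygen O6 bridges C7 and C9, and N1 is the ring nitrogen bonded to C7. On the right stand two molecules. One is `CC[C:9]#[N+:8][N-:1]CC`, an open chain whose core runs C9, N8, N1. The other is `O=[C:7]=[O:6]`, made of C7, O6 and the carbonyl oxygen. Two bonds break: C9-O6 and N1-C7. No bond forms between atoms that were apart on the left. C7-O6 rises to a double bond on the right. C9-N8 is drawn as a triple bond on the right. N8 carries a formal plus charge and N1 a formal minus charge in the open chain, while the ring on the left is drawn with no formal charges. Both reaction energies are differences between the separate, relaxed molecules of the two sides, product side less reactant side; everything here is at B3LYP-D3(BJ)/def2-SVP in the gas phase, the geometries and harmonic frequencies too; throughout this class one molecule becomes two; 298.15 K, every species an ideal gas at 1 atm. This step's reaction energy is 50.4 kcal/mol in electronic energy and 34.3 kcal/mol in free energy: a correction of -16.1 kcal/mol. One molecule ends as two, so vibration has turned into free motion: the entropy term alone comes to -13.3 kcal/mol; the remaining -2.8 kcal/mol of the correction comes from zero-point energy and thermal enthalpy. Over 8,144 computed steps of every class in which one molecule becomes two (up to 24 non-hydrogen atoms), the corrections have their median at -15.1 kcal/mol; -17.1 kcal/mol to -13.3 kcal/mol holds four in five; without a class to go by, the estimate is the electronic reaction energy less 15.1 kcal/mol, give or take 2.0 kcal/mol. That margin comes from the steps counted, most of which lose a small molecule, and does not hold for every class: many steps that split a molecule take off about 18 kcal/mol. In this class by itself 111 steps are counted: a median correction of -16.4 kcal/mol, with four in five from -16.9 kcal/mol to -15.7 kcal/mol; this step's own correction lies inside that range. The finer rule puts the reaction energy in free energy of a further step of the class at its electronic reaction energy less 16.4 kcal/mol, margin 0.7 kcal/mol (how far that range reaches from its median); both margins are on the correction between the two kinds of energy, neither on the level's own error. For this step the count of molecules alone leads to 35.3 kcal/mol, the calculation to 34.3 kcal/mol: a gap of 1.0 kcal/mol, inside the count's margin of 2.0 kcal/mol. The class's rule, worked likewise: 50.4 kcal/mol less 16.4 kcal/mol gives 34.0 kcal/mol, 0.3 kcal/mol from the computed 34.3 kcal/mol, inside the class's margin of 0.7 kcal/mol; the nearer estimate is the class's.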